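The tert-butyl member is `[N-:4]=[N+:3]=[O:7].CC(C)(C)[CH:8]=[CH2:6]>>CC(C)(C)[C@H:8]1[N:4]=[N:3][O:7][CH2:6]1`, and the dimethylcarbamoyl member is `[N-:4]=[N+:3]=[O:7].CN(C)C(=O)[CH:8]=[CH2:6]>>CN(C)C(=O)[C@@H:8]1[N:4]=[N:3][O:7][CH2:6]1`. The two reactions shown share their class: either one, taken from left to right as drawn, is a 1,3-dipolar cycloaddition of nitrous oxide to an alkene.

One group separates the tert-butyl member from the dimethylcarbamoyl member: the group on C8, a tert-butyl group in one and a dimethylcarbamoyl group in the other. On the left-hand side of each reaction stand two separate molecules: nitrous oxide, the open chain N4, N3, O7 with a negative formal charge on N4 and a positive one on N3, and an alkene whose double bond joins C8 to the terminal methylene carbon C6. On the right-hand side stands one molecule with a ring of five atoms, in the sequence C8, N4, N3, O7, C6. In both members, two new bonds appear on the right-hand side: O7-C6 forms and N4-C8 forms. O7-N3 drops to a single bond, C6-C8 drops to a single bond, and the formal charges on N4 and N3 are gone. The changed group sits directly on C8, an atom whose bonds change: on the left-hand side on a carbon of the double bond, on the right-hand side on a ring carbon bonded to N4 and C6. In the dimethylcarbamoyl member, the carbonyl carbon is attached to C8, and the oxygen and the amide nitrogen stand further off.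

Two reaction energies within 1.0 kcal/mol of each other are too close to call; otherwise the more negative one is named as the lower; for both members the reaction energy is taken between the separate, relaxed molecules of the two sides, right-hand side less left-hand side; the four numbers rest on the structures optimised at B3LYP-D3(BJ)/def2-SVP; only the level changes; the reaction energies stay electronic and in the gas phase. The reaction energies at B3LYP-D3(BJ)/def2-SVP are -9.3 kcal/mol (the tert-butyl member) and -8.1 kcal/mol (the dimethylcarbamoyl member); the two differ by 1.2 kcal/mol, with the tert-butyl member the lower. Taken at B3LYP-D3(BJ)/def2-TZVP, the reaction energy is -5.3 kcal/mol in the tert-butyl member's case and -3.8 kcal/mol in the dimethylcarbamoyl member's; the two differ by 1.5 kcal/mol, with the tert-butyl member the lower. On paper, the dimethylcarbamoyl member's reaction forwards and the tert-butyl member's backwards add up to an exchange, whose energy is the dimethylcarbamoyl member's reaction energy less the tert-butyl member's. As the level changes, the tert-butyl member's reaction energy shifts by +4.0 kcal/mol, the dimethylcarbamoyl member's by +4.3 kcal/mol; that takes the difference from +1.2 kcal/mol to +1.5 kcal/mol: a change of 0.3 kcal/mol. From 216 reactions of this class 245 pairs were formed and counted: a reaction energy shifts by 3.9 kcal/mol in the median, a difference by 0.4 kcal/mol (sizes only); eight in ten differences change by 0.8 kcal/mol at most; for the 179 pairs that can be ranked at B3LYP-D3(BJ)/def2-SVP, the ranking at B3LYP-D3(BJ)/def2-TZVP is the same in 162, reversed in none and too close to call in 17; this pair is one of the pairs counted for the class. For one more pair from the class, carry the difference at B3LYP-D3(BJ)/def2-SVP over unchanged; eight times out of ten the difference at B3LYP-D3(BJ)/def2-TZVP lies within 0.8 kcal/mol of that; in 162 of the 179 ranked pairs the lower member stays the same; one reaction energy alone shifts by 3.9 kcal/mol in the median, at least double the 0.4 kcal/mol of a difference; the counts compare one setting with the other and give no verdict on either level. Held against that rule, this pair's difference changes by 0.3 kcal/mol, within the rule's 0.8 kcal/mol; the tert-butyl member stays the lower member, at B3LYP-D3(BJ)/def2-SVP and at B3LYP-D3(BJ)/def2-TZVP.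

How often such an estimate holds was counted on some computed cases of the class; for further cases it may hold less often.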